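In `S1[C@H](Nc2n(nc(C)c2[C:5](=[CH:4]1)[O:9][CH2:7][CH:1]=[CH2:2])C)c1cc(OC)cc(Br)c1>>O(c1cc(cc([C@H]2Nc3n(C)nc(C)c3[C:5]([C@H:4]([CH2:2][CH:1]=[CH2:7])S2)=[O:9])c1)Br)C` the forecaster pictured C5 as a new ketone carbonyl beside the pyrazole ring, and it expected a larger driving force from that carbonyl. The drawing shows a Claisen rearrangement of an allyl enol ether. What would decide the height of the barrier? The forecaster reasoned that several features should bring it down from the parent value. It argued that the pyrazole on C5 should stabilise the oxygen-bearing fragment and loosen the ether bond. It reasoned, mistakenly, that the sulfur on C4 should make that carbon a softer, more nucleophilic terminus; sulfur's π donation goes to the far carbon, C5, and it is the ether oxygen that makes C4 nucleophilic. What might push the other way? The forecaster expected some cost from the seven-membered ring, since the allyl group would have to approach one face of a folded ring. It judged that the gas phase would offer no help to a polarised transition state. The barrier should therefore land slightly under the parent value.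

And the geometry? The forecaster expected the carbon-oxygen bond to be further along than the forming carbon-carbon bond. It expected C7-O9 to stretch a little beyond the parent value because of the stabilised oxygen fragment. It expected C2-C4 to stay long because the sulfur and the exothermic character should keep the transition state early for carbon-carbon bonding.

Before any number is believed, what has to be known is where it comes from. A neural network potential named OrbMol v2 yielded both energies and geometries. Values are gas-phase electronic energy, counted from the reactant-side minimum.

What separates the two sides in energy? The computation shows a reaction energy of -15.1 kcal/mol, between the minima at either end. And how high is the barrier itself? The step requires a 33.6 kcal/mol barrier. The blind guess of 26.0 kcal/mol for the barrier ended up 7.6 kcal/mol too low. One initial conformer lies behind the barrier.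

Now the saddle point has to be examined bond by bond. GFN2-xTB yielded the bond orders, of Wiberg's kind. What happens around the oxygen? The transition state has a bond order of 1.38 for C5-C4 at the saddle point and a bond order of 1.32 for O9-C5. And in the allyl part? The transition state has a bond order of 1.34 for C1-C7 and a bond order of 1.55 for C2-C1.

That leaves the two bonds that break and form. How much of the breaking bond remains? The saddle point shows a bond order of 0.49 for C7-O9. The distance comes out as C7-O9 at 1.42 Å in the path's first minimum, then C7-O9 at 1.86 Å at the saddle. The forecast of 2.00 Å for C7-O9 proved 0.14 Å too long.

What, finally, of the forming bond? The computed structures give a bond order of 0.32 for C2-C4. Its distance appears as C2-C4 at 1.54 Å at the product end, and as C2-C4 at 2.22 Å at the saddle. As to this distance, the forecast of 2.35 Å for C2-C4 ended up 0.13 Å too long. The potential imitates ωB97M-V/def2-TZVPD. To match DFT on like steps, the energy of the saddle point was lowered by three tenths of a kcal/mol.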